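`C/[CH:3]=[C:9](\C(F)F)[O:4][B:8](C)C.C[CH:6]=[O:7]`

Bonds to make and break, C3-C6, B8-O7 and O4-B8, all stand in this drawing: `C/[CH:3]=[C:9](\C(F)F)[O:4][B:8](C)C.C[CH:6]=[O:7]>>C[C@@H:3]([C:9](C(F)F)=[O:4])[C@@H:6](C)[O:7][B:8](C)C`. The step drawn here, read from left to right, is an aldol addition of a boron enolate to an aldehyde over a ring of six in which boron passes from the enolate's oxygen to the aldehyde's.

On the left are two molecules. The enolate `C/[CH:3]=[C:9](/[O:4][B:8](C)C)C(F)F` has a double bond between C3 and C9. C3 carries one hydrogen and a methyl group; C9 carries a difluoromethyl group and O4, and O4 is bonded to B8, a boron with two methyl groups. The aldehyde `C[CH:6]=[O:7]` has C6 double-bonded to O7, with one hydrogen and a methyl group on C6. On the right is one molecule, `C[B:8](C)[O:7][C@H:6](C)[C@@H:3](C)[C:9](=[O:4])C(F)F`. C3-C6 is the new carbon-carbon bond and B8-O7 the new boron-oxygen bond; O4-B8 is lost. C3-C9 drops to a single bond, C9-O4 rises to a double bond, and O7-C6 drops to a single bond. C9 is now a ketone carbon, bearing O4, C3 and the difluoromethyl group. C3 bears a hydrogen, its methyl group, C9 and C6. C6 bears a hydrogen, its methyl group, C3 and O7. C3 and C6 are stereocentres in the product as drawn.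

A reaction energy is the difference between the separate, relaxed molecules of the two sides; the geometries come from B3LYP-D3(BJ)/def2-SVP and stay the same at both levels; electronic energies in the gas phase are used throughout. The reaction energy of this step is -26.2 kcal/mol at M06-2X/def2-TZVP, -27.2 kcal/mol at ωB97M-V/def2-TZVP: a shift of -1.0 kcal/mol. Among the 54 steps counted for this class, the median shift is -0.7 kcal/mol, with eight of ten between -1.0 kcal/mol and -0.2 kcal/mol; among those counted, this step lies at the lower end of that span. Given a further step of the class, take 0.7 kcal/mol off its reaction energy at M06-2X/def2-TZVP to estimate the one at ωB97M-V/def2-TZVP, give or take 0.5 kcal/mol, as far as that span reaches from the median; the margin is on the shift between the two levels alone, not on how accurate either level is. Worked on this step, -26.2 kcal/mol less 0.7 kcal/mol makes -26.9 kcal/mol; at ωB97M-V/def2-TZVP the calculation gives -27.2 kcal/mol, 0.3 kcal/mol away, inside the margin.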